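`C[Si](C)(C)c1cccc[c:6]1-[c:1]1[n:9][o:2][c:4](=O)[o:5]1`

A: C6-N9 has to form, and C6-C1, N9-O2 and C4-O5 have to break, in this step: `C[Si](C)(C)c1cccc[c:6]1-[c:1]1[n:9][o:2][c:4](=O)[o:5]1>>C[Si](C)(C)c1cccc[c:6]1[N:9]=[C:1]=[O:5].O=[C:4]=[O:2]`. As drawn, from left to right, this step is a loss of carbon dioxide from a dioxazolone to an isocyanate (the Lossen type).

B: Take me through the reactant. What is attached to what?

A: The heterocycle is a five-membered ring made of one nitrogen, two oxygens and two carbons. C1 is bonded to N9, O5 and the aryl carbon C6. N9 is bonded to O2, O2 to C4, and C4 to O5, and C4 also bears the carbonyl oxygen. The aryl ring carries a trimethylsilyl group on the carbon next to C6.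

B: And the products?

A: C6 is now bonded to N9, and N9 to C1, which also carries O5: that is the isocyanate. C4 keeps O2 and its carbonyl oxygen, and that is carbon dioxide. C1-O5 rises to a double bond, and O2-C4 rises to a double bond.

B: So C6 ends up bonded to N9 in place of C1, and N9-O2 and C4-O5 both break inside the ring.

A: Yes. Now to the calculation. What follows is electronic energy at B3LYP-D3(BJ)/def2-SVP in the gas phase wherever nothing else is named, with each barrier counted from the minimum at the reactant end of the path. By bond order is meant the Wiberg bond order in the IAO basis.

B: Which values do C6-N9, C6-C1, N9-O2 and C4-O5 take at the opening point of the stretch?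

A: In the calculation, at 2% of the stretch of the path in which the bonds change the electronic energy at B3LYP-D3(BJ)/def2-SVP in the gas phase is 8.0 kcal/mol above the minimum at the reactant end of the path, with C6-N9 at 2.40 Å (bond order 0.01), C6-C1 at 1.50 Å (0.98), N9-O2 at 1.48 Å (0.93), C4-O5 at 1.49 Å (0.85).

B: How high is the barrier?

A: The calculation gives a 37.7 kcal/mol barrier in electronic energy above the minimum at the reactant end of the path at B3LYP-D3(BJ)/def2-SVP in the gas phase. Beside it stands a 41.4 kcal/mol barrier in electronic energy above the minimum at the reactant end of the path at ωB97M-V/def2-TZVP//B3LYP-D3(BJ)/def2-SVP in the gas phase.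

B: Where does the transition state lie?

A: The transition state lies at 32% of the stretch of the path in which the bonds change.

B: How far have the bond changes come there?

A: Judged by how far the bond changes have come at the transition state, 45% on average (under 40% early, over 60% late), the transition state is central; the per cent of the stretch says where it lies on the way, which is another measure.

B: Do the bonds change together or one after the other?

A: Along the path N9-O2 changes before C6-N9. Along the path C6-C1 lags behind C4-O5. The path runs in one stage.

B: And C6-C1 against C6-N9 at the transition state?

A: C6-C1 and C6-N9 are about equally far along at the transition state.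

B: Where do C6-N9 and C6-C1 stand further along the stretch?

A: The calculation has it that at 76% of the stretch of the path in which the bonds change the electronic energy at B3LYP-D3(BJ)/def2-SVP in the gas phase is 7.9 kcal/mol below the minimum at the reactant end of the path, with C6-N9 at 1.52 Å (bond order 0.83), C6-C1 at 1.86 Å (0.20), N9-O2 at 2.62 Å (0.00), C4-O5 at 2.46 Å (0.02). At 76% of that stretch the path is not yet at its end: the energy there lies 40.6 kcal/mol above the minimum at the product end of the path. The step comes with a -48.5 kcal/mol reaction energy in electronic energy between the minima at the two ends of the path at B3LYP-D3(BJ)/def2-SVP in the gas phase.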